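In `CC(C)C[C@H:3]([CH:5]=[CH2:2])[S:4][C:7]#[N:6]`, the stereocentre C3 carries one hydrogen, an isobutyl group, the vinyl group made of C5 and C2, and the sulfur S4. The isobutyl group reaches C3 through a methylene carbon joined to a methine carbon with two methyl groups. C2 is the terminal methylene end of the vinyl group. S4 is bonded on its other side to C7, the carbon of a cyano group whose nitrogen is N6, and the molecule is a thiocyanate.

What stands on the other side of the step? It is `CC(C)C/[CH:3]=[CH:5]/[CH2:2][N:6]=[C:7]=[S:4]`, an isothiocyanate with the methylene carbon C2 at its nitrogen end and an alkene drawn E. There C3 carries one hydrogen and the isobutyl group, and it is no stereocentre.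

As drawn, from left to right, this step is a [3,3]-sigmatropic rearrangement of an allylic cyanate or thiocyanate to an isocyanate or isothiocyanate.

Which bonds are new, and which are gone? N6-C2 forms and S4-C3 breaks.

Which of the remaining bonds differ as drawn? C7-S4 rises to a double bond, and C3-C5 rises to a double bond. C5-C2 drops to a single bond. N6-C7 is drawn triple in the thiocyanate and double in the isothiocyanate.

Only the level of the energy changes: the geometries are those of B3LYP-D3(BJ)/def2-SVP; the energies are electronic, in the gas phase; a reaction energy is the difference between the reactant and the product, each at its lowest located minimum.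

The reaction energy of this step is -12.8 kcal/mol at B3LYP-D3(BJ)/def2-SVP, -4.8 kcal/mol at ωB97M-V/def2-TZVP; that is a shift of +8.0 kcal/mol.

Among the 378 steps counted for this class, the same change of level shifts the reaction energy by +5.6 kcal/mol in the median, by +2.3 kcal/mol to +8.8 kcal/mol in eight of ten; this step, one of those counted, lies inside that span.

As to a further step of the class, add 5.6 kcal/mol to its reaction energy at B3LYP-D3(BJ)/def2-SVP to estimate the one at ωB97M-V/def2-TZVP, usually to within 3.3 kcal/mol, as far as that span reaches from the median; that margin is on the change of level alone.

For this step the rule yields -12.8 kcal/mol plus 5.6 kcal/mol, that is -7.2 kcal/mol; at ωB97M-V/def2-TZVP the calculation gives -4.8 kcal/mol; the difference, 2.4 kcal/mol, is inside the margin.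

How often such an estimate holds was counted on some computed cases of the class; for further cases it may hold less often.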